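`FC(F)[C:8]#[N+:1][S-:6].C/[CH:5]=[N:4]/c1ccc(Cl)cc1>>C[C@H:5]1[S:6][N:1]=[C:8](C(F)F)[N:4]1c1ccc(Cl)cc1`

`[CH:8]#[N+:1][S-:6].C/[CH:5]=[N:4]/c1ccc(Cl)cc1>>C[C@@H:5]1[S:6][N:1]=[CH:8][N:4]1c1ccc(Cl)cc1`

One class holds both reactions shown: taken from left to right as drawn, either one is a 1,3-dipolar cycloaddition of a nitrile sulfide to an imine.

The same imine stands on the left-hand side of both the difluoromethyl member and the hydrogen member: C5 carries a methyl group and a hydrogen atom, and N4, joined to C5 by a double bond, carries a para-chlorophenyl ring. Its partner on the left-hand side is a nitrile sulfide, a chain of the three atoms C8, N1 and S6, with a triple bond from C8 to N1, a positive charge on N1 and a negative charge on S6. The right-hand side of each reaction is one molecule built around a five-membered ring. That ring runs from C5 to S6, on to N1, on to C8, on to N4 and back to C5. For both members, C8-N4 forms and S6-C5 forms. N4-C5 drops to a single bond. C8-N1, triple on the left-hand side, is drawn double on the right-hand side, and the two charges are gone. No pair of joined atoms comes apart. The one group that is changed stands on C8: a difluoromethyl group in the difluoromethyl member, a hydrogen atom in the hydrogen member. On both sides it sits directly on an atom whose bonds change. On the right-hand side, N1 and N4 are the ring atoms next to C8, and S6 and C5 stand further off from the group.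

What is compared throughout is the electronic reaction energy in the gas phase; reaction energies are ranked with their signs, the more negative being the lower, and not ranked at 1.0 kcal/mol or less apart; either member's reaction energy is a difference between the separate, relaxed molecules of the two sides: right-hand side less left-hand side; the four numbers rest on the structures optimised at B3LYP-D3(BJ)/def2-SVP.

At B3LYP/def2-SVP the difluoromethyl member shows a reaction energy of -37.0 kcal/mol, the hydrogen member one of -35.9 kcal/mol: a difference of 1.1 kcal/mol, and the difluoromethyl member lies lower.

The difluoromethyl member's reaction energy at B3LYP-D3(BJ)/def2-SVP amounts to -47.3 kcal/mol, the hydrogen member's to -44.0 kcal/mol: a difference of 3.3 kcal/mol, and the difluoromethyl member lies lower.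

Run the hydrogen member's reaction forwards and the difluoromethyl member's backwards, on paper: the energy of that exchange is the hydrogen member's reaction energy less the difluoromethyl member's.

Between B3LYP/def2-SVP and B3LYP-D3(BJ)/def2-SVP the shifts in reaction energy are -10.3 kcal/mol for the difluoromethyl member, -8.1 kcal/mol for the hydrogen member; with its sign, the difference is +1.1 kcal/mol before and +3.3 kcal/mol after the change, 2.2 kcal/mol apart.

For this class the count runs over 71 pairs, which draw on 58 reactions: 1.6 kcal/mol is the median size of a difference's change, 9.8 kcal/mol that of a reaction energy's shift; in eight pairs out of ten the change is 2.1 kcal/mol or less; a lower member can be named at B3LYP/def2-SVP in 50 pairs: at B3LYP-D3(BJ)/def2-SVP the same member is lower in 41, the other in 2, and the call is too close in 7; the pairs counted for the class include this pair.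

If a further pair from the class is to be judged, the difference at B3LYP/def2-SVP is kept as the estimate at B3LYP-D3(BJ)/def2-SVP, with 2.1 kcal/mol either way covering eight cases out of ten; the lower member stays the lower in 41 of 50 pairs that can be ranked; single reaction energies are shifted at least twice as much, 9.8 kcal/mol against 1.6 kcal/mol in the median; whether either level is right in itself, these counts do not say.

This pair: a change of 2.2 kcal/mol in the difference, outside the 2.1 kcal/mol that covers eight pairs in ten; the difluoromethyl member stays the lower member, at B3LYP/def2-SVP and at B3LYP-D3(BJ)/def2-SVP.

How often such an estimate holds was counted on some computed cases of the class; for further cases it may hold less often.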